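`CC[S@@:2]([CH2:8][CH:1]=[CH2:7])=[O:6]>>CC[S:2][O:6][CH2:7][CH:1]=[CH2:8]`

`CC(C)[S@@:2]([CH2:8][CH:1]=[CH2:7])=[O:6]>>CC(C)[S:2][O:6][CH2:7][CH:1]=[CH2:8]`

Each of the two reactions drawn here, read from left to right, is a [2,3]-sigmatropic rearrangement of an allylic sulfoxide or selenoxide (the Mislow-Evans type).

One change between the two structures: the group on S2 is ethyl in the ethyl member and isopropyl in the isopropyl member. Each reactant is an allylic sulfoxide. S2 carries O6, that group and the allyl chain, with C8 bound to S2, C1 in the middle and C7 as the terminal methylene. Same bond changes for both members: C7-O6 forms and C8-S2 breaks. C7-C1 drops to a single bond, C1-C8 rises to a double bond, and S2-O6 drops to a single bond. Note the ring: S2, O6, C7, C1 and C8 make up the five reacting atoms at the transition state. The changed group stands directly on S2, one end of the breaking bond, and its own bond to S2 stays intact. Each product is an open chain: the group on S2, then O6, then the allyl chain through C7, with C8 now the terminal methylene.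

The geometries come from the gas phase for both media; electronic energy and the level B3LYP-D3(BJ)/def2-SVP apply to every barrier here; either member's barrier starts from the reactant at its lowest located minimum; which barrier is the lower is said only for gaps over 1.0 kcal/mol.

In the gas phase the barrier is 13.6 kcal/mol for the ethyl member and 14.8 kcal/mol for the isopropyl member; between the two lies a gap of 1.2 kcal/mol, the ethyl member being the lower.

In a conductor-like polarizable continuum model of acetonitrile one finds a barrier of 16.7 kcal/mol for the ethyl member and of 17.4 kcal/mol for the isopropyl member; the gap, 0.7 kcal/mol, is too close to call.

Between the gas phase and the conductor-like model of acetonitrile the two barriers move by +3.1 kcal/mol (the ethyl member) and +2.6 kcal/mol (the isopropyl member); the gap, the isopropyl member's barrier less the ethyl member's, goes from +1.2 kcal/mol to +0.7 kcal/mol: a move of 0.5 kcal/mol.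

With 156 pairs of 125 reactions of this class counted, a gap moves by 0.5 kcal/mol in the median where a barrier moves by 2.8 kcal/mol (sizes alone), and by 1.2 kcal/mol or less in eight pairs of ten; counted over the 86 pairs whose gap is called in the gas phase: the same order in the conductor-like model of acetonitrile in 73, the other order in none, too close to call in 13; the count takes in this pair too.

As for a further pair of this class, what the gap is in the gas phase serves as the estimate in the conductor-like model of acetonitrile, and eight of ten stay within 1.2 kcal/mol of that; the barriers themselves move at least twice as far: 2.8 kcal/mol in the median against 0.5 kcal/mol; these numbers are on the change of medium alone, not on how true the continuum model is.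

This pair's gap moves by 0.5 kcal/mol, within the allowance of 1.2 kcal/mol; the order of the two is called in the gas phase and too close to call in the conductor-like model of acetonitrile.

How often such an estimate holds was counted on some computed cases of the class; for further cases it may hold less often.

The gas-phase barriers are better taken from ωB97M-V/def2-TZVP, which on the same geometries gives 26.6 kcal/mol for the ethyl member and 27.4 kcal/mol for the isopropyl member.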